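Which bonds have to be made and broken in this step, and what sits at the atoms that react?

Read them off the reaction as drawn, `C=CC[N+:5](=[CH2:1])[O-:8].COC(=O)[CH:2]=[CH2:7]>>C=CC[N:5]1[CH2:1][C@H:2](C(=O)OC)[CH2:7][O:8]1`: C1-C2 and O8-C7 are the two new bonds on the product side.

The step drawn here, read from left to right, is a 1,3-dipolar cycloaddition of a nitrone to an alkene.

The left side holds two molecules. One is the nitrone `C=CC[N+:5](=[CH2:1])[O-:8]`. Its N5 has a double bond to the methylene carbon C1, a single bond to O8 and an allyl group, with a formal plus charge on N5 and a formal minus charge on O8. The other is methyl acrylate, `[CH2:7]=[CH:2]C(=O)OC`. Its C2 and C7 share a double bond; C7 is a methylene end, and C2 carries one hydrogen and the methoxycarbonyl group.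

The right side holds one neutral molecule, `C=CC[N:5]1[CH2:1][C@H:2](C(=O)OC)[CH2:7][O:8]1`, with a five-membered ring of N5, C1, C2, C7 and O8. No pair of bonded atoms comes apart entirely. C1-N5 drops to a single bond, and C2-C7 drops to a single bond. The new bond from C1 goes to the ester-bearing carbon, and the new bond from O8 goes to the methylene end. The formal charges on N5 and O8 are gone, and C2 is drawn as a stereocentre with one configuration.

Both levels are run on one set of geometries, from B3LYP-D3(BJ)/def2-SVP; the energies are electronic, in the gas phase; reaction energies are differences between the separate, relaxed molecules of the two sides.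

For this step the calculation gives a reaction energy of -31.4 kcal/mol at B3LYP-D3(BJ)/def2-SVP and of -24.2 kcal/mol at B3LYP-D3(BJ)/def2-TZVP: a shift of +7.2 kcal/mol.

In this class, with 482 steps counted, the median shift is +7.3 kcal/mol, with eight of ten between +6.2 kcal/mol and +8.4 kcal/mol; this step, one of those counted, lies inside that span.

On a further step of the class, its reaction energy at B3LYP-D3(BJ)/def2-SVP plus 7.3 kcal/mol stands for the one at B3LYP-D3(BJ)/def2-TZVP, usually to within 1.1 kcal/mol (how far that span reaches from its median); the margin tells how well the one level can stand in for the other in this class, not how accurate either is.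

Applied to this step, the rule turns -31.4 kcal/mol into -24.1 kcal/mol (plus 7.3 kcal/mol); the value computed at B3LYP-D3(BJ)/def2-TZVP is -24.2 kcal/mol, a gap of 0.1 kcal/mol, inside the margin.

How often such an estimate holds was counted on some computed cases of the class; for further cases it may hold less often.

B3LYP-D3(BJ)/def2-TZVP puts this step's reaction energy too high: on the same geometries ωB97M-V/def2-TZVP gives -34.8 kcal/mol.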